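Which bonds have to be made and broken in `C[C:4]#[N+:5][N-:9][C:2](c1ccc(Br)cc1)=[O:1]>>C[c:4]1[n:5][n:9][c:2](-c2ccc(Br)cc2)[o:1]1`?

The step drawn here, read from left to right, is a ring closure of an N-acyl nitrile imine to a 1,3,4-oxadiazole.

One bond forms: C4-O1 closes between the carbon and the oxygen at the two ends of a five-atom chain. Three other bonds change their order, C4-N5, N9-C2 and C2-O1. No bond breaks.

What stands at these atoms in the reactant? In `C[C:4]#[N+:5][N-:9][C:2](c1ccc(Br)cc1)=[O:1]` the chain runs from C4 through N5, N9 and C2 to O1. C4 carries a methyl group and is joined to N5 by a triple bond. N5 bears the formal positive charge, and N9, the next atom along, bears the formal negative charge. A single bond joins these two nitrogens, and another single bond joins N9 to C2. C2 is a carbonyl carbon: it holds O1 by a double bond and also carries a phenyl ring with bromine in the para position.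

How do the three orders change? Written with localised bonds, the product shows the following. C4-N5 drops to a double bond. N9-C2 rises to a double bond. C2-O1 drops to a single bond.

What is new in the product? In `C[c:4]1[n:5][n:9][c:2](-c2ccc(Br)cc2)[o:1]1` the chain has become a five-membered ring, closed by C4-O1. O1 is now bonded to both carbons, C4 and C2, and both formal charges are gone. C4 still bears the methyl group, and C2 still bears the bromophenyl ring.

Both barriers are electronic energies in the gas phase, counted from the reactant at its lowest located minimum, on geometries from B3LYP-D3(BJ)/def2-SVP. This step's barrier is 7.1 kcal/mol at B3LYP-D3(BJ)/def2-SVP and 5.1 kcal/mol at ωB97M-V/def2-TZVP: it moves by -2.0 kcal/mol. Its class, 97 steps computed alike, has a median of -1.6 kcal/mol for that change, with eight of ten from -2.3 kcal/mol to -1.4 kcal/mol: this step lies inside that span. A next step of this class computed alike: its barrier at B3LYP-D3(BJ)/def2-SVP plus the class's median, give or take 0.7 kcal/mol, is what to expect at ωB97M-V/def2-TZVP: it held in eight of ten or more of these steps. For this step the sum is 5.5 kcal/mol and the barrier at ωB97M-V/def2-TZVP 5.1 kcal/mol: 0.4 kcal/mol apart, within the allowance; without the median added the miss is 2.0 kcal/mol; this step is itself among the 97 steps counted.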